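A: Take the groups in `CC(C)C[N+:2]([C-:1](C)[CH:4]=[CH2:6])=[CH2:3]>>CC(C)C[N:2]1[C:1](C)=[CH:4][CH2:6][CH2:3]1` one by one. C1 carries the formal negative charge, a methyl group and a vinyl group, whose inner carbon is C4 and whose methylene end is C6. Next to C1 stands N2, with the formal positive charge and an isobutyl group. N2 is double-bonded to C3, a second methylene end.

B: And what happens to the two methylene ends?

A: C3-C6 forms, and the product has a five-membered ring of N2, C1, C4, C6 and C3. N2-C3 drops to a single bond, C4-C6 drops to a single bond, and C1-C4 rises to a double bond. The methyl group stays on C1 and the isobutyl group stays on N2.

A: As drawn, from left to right, this step is a 1,5-electrocyclisation of a C-vinyl azomethine ylide.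

B: Where do the geometries come from?

A: The saddle point and the minima on both sides were optimised at B3LYP-D3(BJ)/def2-SVP. Every other level is a single point on those geometries.

B: Then two questions are open. How high is the barrier to closing the ring, and how far does that number differ from level to level?

A: The setting, unless another is named: electronic energy, B3LYP-D3(BJ)/def2-SVP, the gas phase, with a barrier measured from the reactant at its lowest located minimum. For the ring closure the calculation gives a barrier of 12.8 kcal/mol at B3LYP-D3(BJ)/def2-SVP in the gas phase, in electronic energy, above the reactant at its lowest located minimum.

B: And between the two ends of the step?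

A: The ring product stands at a reaction energy of -38.1 kcal/mol at B3LYP-D3(BJ)/def2-SVP in the gas phase, in electronic energy, between the reactant and the product, each at its lowest located minimum.

B: Now take M06-2X/6-311+G(d,p), on those optimised structures. What is the barrier there?

A: The saddle point comes out with a barrier of 13.0 kcal/mol at M06-2X/6-311+G(d,p)//B3LYP-D3(BJ)/def2-SVP in the gas phase, in electronic energy, above the reactant at its lowest located minimum. The step as a whole carries a reaction energy of -42.3 kcal/mol at M06-2X/6-311+G(d,p)//B3LYP-D3(BJ)/def2-SVP in the gas phase, in electronic energy, between the reactant and the product, each at its lowest located minimum.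

B: How large is the shift in the barrier?

A: Set against B3LYP-D3(BJ)/def2-SVP, M06-2X/6-311+G(d,p)//B3LYP-D3(BJ)/def2-SVP moves the barrier, counted from the reactant at its lowest located minimum, by 0.2 kcal/mol: the two values count as about the same; both barriers are in electronic energy in the gas phase.

B: Next basis set: what does M06-2X/def2-TZVP give on those structures?

A: The saddle point comes out with a barrier of 13.6 kcal/mol at M06-2X/def2-TZVP//B3LYP-D3(BJ)/def2-SVP in the gas phase, in electronic energy, above the reactant at its lowest located minimum. The ring product stands at a reaction energy of -41.4 kcal/mol at M06-2X/def2-TZVP//B3LYP-D3(BJ)/def2-SVP in the gas phase, in electronic energy, between the reactant and the product, each at its lowest located minimum.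

B: And the shift against the level of the geometries?

A: Set against B3LYP-D3(BJ)/def2-SVP, M06-2X/def2-TZVP//B3LYP-D3(BJ)/def2-SVP moves the barrier, counted from the reactant at its lowest located minimum, by 0.8 kcal/mol: the two values count as about the same; both barriers are in electronic energy in the gas phase.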